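Oxygen and chlorine are the heteroatoms on the reacting atoms of `O=[C:4]=[CH:5]Cl.C1CO[CH:2]=[CH:8]C1>>O=[C:4]1[C@H:5](Cl)[C@H:8]2CCCO[C@@H:2]12`. As drawn, from left to right, this step is a [2+2] cycloaddition of a ketene with an alkene to a cyclobutanone.

Which atoms of the ketene take part? C4 stands between the oxygen and C5, with a double bond to each. C5 is the end carbon of the chain and bears one chlorine and one hydrogen.

And the alkene? Its double bond, C2-C8, lies in a six-membered ring that holds one oxygen and three methylene groups. C2 bears that ring oxygen and one hydrogen. C8 bears one hydrogen and one of the ring methylene groups.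

Which bonds change? Two bonds form, C5-C8 and C4-C2. The chlorine-bearing carbon of the ketene thus joins the ring carbon that bears the methylene group, and the carbon that carries the ketene oxygen joins the ring carbon next to the ring oxygen. C5-C4 drops to a single bond, and C2-C8 drops to a single bond.

What is new in `O=[C:4]1[C@H:5](Cl)[C@H:8]2CCCO[C@@H:2]12`? C4, C5, C8 and C2 now make a four-membered ring, a ketone with its carbonyl group at C4, fused to the six-membered ring along C2-C8. The chlorine on C5 and the ring oxygen on C2 now stand on the two ring carbons that flank C4. The product is drawn with a defined configuration at C5, C8 and C2.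

The geometries come from B3LYP-D3(BJ)/def2-SVP; the barriers, electronic energies in the gas phase, count from the separated molecules. +2.4 kcal/mol: by so much this step's barrier moves from B3LYP-D3(BJ)/def2-SVP, 18.1 kcal/mol, to B3LYP-D3(BJ)/def2-TZVP, 20.5 kcal/mol. Eight of ten of the 86 steps of its class computed alike show a move between +2.0 kcal/mol and +4.0 kcal/mol, with a median of +2.9 kcal/mol: this step lies inside that span. In eight of ten or more of these steps the class's median, added to the barrier at B3LYP-D3(BJ)/def2-SVP, gave the barrier at B3LYP-D3(BJ)/def2-TZVP to within 1.1 kcal/mol: on a next step of the class computed alike allow for that much. This step's own sum, 21.0 kcal/mol, misses its barrier at B3LYP-D3(BJ)/def2-TZVP by 0.5 kcal/mol: within the allowance.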